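The step as drawn is `COC(=O)[CH:6]=[N+:1]=[N-:7].C/[N:5]=[CH:9]/CCC#N>>COC(=O)[C@@H:6]1[N:1]=[N:7][N:5](C)[C@H:9]1CCC#N`. A methyl ester group sits on C6, next to N1, and a chain ending in a cyano group sits on C9. N5 carries a methyl group, while N7 bears no group at all. Both carbon ends of the coming C6-C9 bond therefore carry a substituent.

The step drawn here, read from left to right, is a 1,3-dipolar cycloaddition of a diazo compound to an imine.

Partner A is `COC(=O)[CH:6]=[N+:1]=[N-:7]`, which bears N1, C6 and N7, and partner B is `C/[N:5]=[CH:9]/CCC#N`, which bears N5 and C9.

Which bonds have to change? C6-C9 and N7-N5 are the two new bonds, and they close a ring of five atoms: C6, N1, N7, N5 and C9. C9-N5 drops to a single bond, and C6-N1 drops to a single bond as well.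

How long are the new bonds at the saddle point? The optimised structure, with its ring of five reacting atoms, has C6-C9 at 2.03 Å and N7-N5 at 2.11 Å at the transition state. At the other end of the path stand C6-C9 at 1.55 Å at the product end of the path and N7-N5 at 1.36 Å.

Which of the two new bonds has come further? The bond orders are of Wiberg's kind, in the IAO basis and the charges are IAO charges, at B3LYP-D3(BJ)/def2-SVP. The calculation finds a bond order of 0.49 for C6-C9 at the transition state and a bond order of 0.37 for N7-N5. At the transition state, N7-N5 is less advanced than C6-C9: C6-C9 has covered 50% of the way to its product bond order at the transition state, and N7-N5 has covered 32% of the way to its product bond order.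

Which partner gives electrons? Two orbital pairings are open, and the gap from the HOMO of partner B to the LUMO of partner A at B3LYP-D3(BJ)/def2-SVP, 5.1 eV, is smaller than the gap from the HOMO of partner A to the LUMO of partner B at B3LYP-D3(BJ)/def2-SVP, 6.5 eV. In the charges, partner A has given up 0.11 e of charge at the transition state, and partner B has taken up 0.11 e of charge at the transition state.

Where does the saddle point lie between the two ends? In the calculation, the saddle point is central, and along the path the bonds change in one stage.

How high is the climb to it? Energies are given in enthalpy at ωB97M-V/def2-TZVP//B3LYP-D3(BJ)/def2-SVP in the gas phase, unless something else is named, and a barrier is counted from the separated molecules. The step has to pass a 22.0 kcal/mol barrier in enthalpy above the separated molecules at ωB97M-V/def2-TZVP//B3LYP-D3(BJ)/def2-SVP in the gas phase.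

Where does the step end? The ring closes with a -19.8 kcal/mol reaction energy in enthalpy between the separate, relaxed molecules of the two sides at ωB97M-V/def2-TZVP//B3LYP-D3(BJ)/def2-SVP in the gas phase.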